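How far can the median of a class stand in for one of its members? Let us take a case to the whiteboard and see what we can read off the drawings.

We have two molecules, `O[C:5](O)=[O:1]` and `N[C:7](N)=[NH:9]`. In one, C5 is drawn with a double bond to O1 and carries two hydroxyl groups. In the other, C7 is drawn with a double bond to N9 and carries two amino groups. The product is `N[C:7]1(N)[O:1][C:5](O)(O)[NH:9]1`, a ring of four atoms as drawn. To get there, C5-N9 forms and O1-C7 forms. Meanwhile C5-O1 drops to a single bond, and C7-N9 drops to a single bond. So two double bonds lie side by side and swap partners, and the reacting atoms form a ring of four atoms at the transition state.

How high is the climb for this? We fix our conventions: barriers are counted from the complex of the two partners; unless something else is named they are given in electronic energy, in the gas phase, at ωB97M-V/def2-TZVP//B3LYP-D3(BJ)/def2-SVP. For our case the calculation gives a barrier of 42.4 kcal/mol in electronic energy above the complex of the two partners at ωB97M-V/def2-TZVP//B3LYP-D3(BJ)/def2-SVP in the gas phase. Between reactant side and product side we find a reaction energy of 29.5 kcal/mol in electronic energy between the minima at the two ends of the path at ωB97M-V/def2-TZVP//B3LYP-D3(BJ)/def2-SVP in the gas phase.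

Now we step back from the case. What do the members share?

What makes these reactions one class: C5-N9 and O1-C7 form, and C5-O1 and C7-N9 change their bond order; two reactant molecules; the RGD1 data set, computed anew at B3LYP-D3(BJ)/def2-SVP. Nothing else is shared by rule. The numbers of the class are counted over the 34 reactions of this class from the RGD1 data set that we have computed anew, each with a path of our own that joins its two ends.

Over that set we have a median barrier of the class of 41.6 kcal/mol in electronic energy above the complex of the two partners, and this is our anchor. Toward the bottom of the spread stands a 10th-percentile barrier of the class of 26.3 kcal/mol. On the side of the reaction energies the card shows a median reaction energy of the class of 15.1 kcal/mol in electronic energy.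

What does the card say for our reaction when our reaction is taken out of the count? Here the class card's estimate of 41.2 kcal/mol for the barrier in electronic energy above the complex of the two partners at ωB97M-V/def2-TZVP//B3LYP-D3(BJ)/def2-SVP in the gas phase, made without this reaction, came out 1.2 kcal/mol too low. How good is such an estimate over the whole set? The test yields a mean absolute error of 10.0 kcal/mol for the card's own estimate of the barrier in electronic energy (the median of the other members), each member left out in turn, and for 18% of the members the left-out estimate lies within two kcal/mol of the calculated barrier.

Does the geometry of the saddle point transfer as the energy does? The card holds a median C5-N9 length of 1.96 Å at the transition states of the class and a 90th-percentile O1-C7 length of 2.16 Å. At our own saddle point the optimised structure has C5-N9 at 1.50 Å and O1-C7 at 2.13 Å at the transition state. For one new bond, the class card's estimate of 1.98 Å for C5-N9 at the transition state, made without this reaction, came out 0.48 Å too long. For the other, the class card's estimate of 1.82 Å for O1-C7 at the transition state, made without this reaction, came out 0.31 Å too short. Which of the two new bonds has come further there? A word on the yardstick: the bond orders are of Wiberg's kind, in the IAO basis, at B3LYP-D3(BJ)/def2-SVP. By that yardstick, at the transition state, O1-C7 is less advanced than C5-N9, and along the path the transition state is central.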